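`[H]/N=[C:9](/NC(C)=O)[N+:2]#[C-:5]`

Notes to self on the isocyanide-to-nitrile step. At the saddle point the reacting atoms C9, N2 and C5 form a ring of three atoms, and every bond that changes lies in it. The whole step, with labels, is `[H]/N=[C:9](/NC(C)=O)[N+:2]#[C-:5]>>[H]/N=[C:9](/NC(C)=O)[C:5]#[N:2]`.

Reading the reactant `[H]/N=[C:9](/NC(C)=O)[N+:2]#[C-:5]`: C9 is the imine carbon. It carries the imine nitrogen with its hydrogen, the nitrogen of the acetamide group, and N2 of the isocyanide group. N2 bears the formal positive charge, and the terminal C5 bears the formal negative charge. In the product `[H]/N=[C:9](/NC(C)=O)[C:5]#[N:2]` the same two-atom unit hangs on C9 by its other end, and the formal charges are gone. So the C9-N2 bond breaks and the C9-C5 bond forms. The rest of the molecule is drawn the same on both sides: the imine, the amide nitrogen, the acetyl group. Nothing leaves and nothing is added; the unit swings round on C9.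

All geometries belong to one optimisation level, B3LYP-D3(BJ)/def2-SVP: the saddle point and the minima on either side of it. Every other level is a single point on those structures.

Questions to keep open while reading the numbers. How high is the climb when a bond to C9 is traded for another within that small ring? How much does the number move when the dispersion term is left out? How much does it move at the two levels with the other basis set? Where does the product end lie against the reactant end?

Convention before any energy: barriers are counted from the minimum at the reactant end of the path; unless something else is named they are given in electronic energy, in the gas phase, at B3LYP-D3(BJ)/def2-SVP.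

Barriers next, level by level: on the geometries optimised at B3LYP-D3(BJ)/def2-SVP, the saddle point's and those of the minima on both sides, the barrier in electronic energy above the minimum at the reactant end of the path in the gas phase comes to 37.7 kcal/mol at B3LYP-D3(BJ)/def2-SVP, 37.4 kcal/mol at B3LYP/def2-SVP, 33.7 kcal/mol at M06-2X/def2-TZVP and 32.8 kcal/mol at ωB97M-V/def2-TZVP.

Now the reaction energies, in the same order of levels. The geometry's own level yields a reaction energy in electronic energy between the minima at the two ends of the path at B3LYP-D3(BJ)/def2-SVP in the gas phase that comes to -15.1 kcal/mol. Leaving the dispersion term out, I get a reaction energy in electronic energy between the minima at the two ends of the path at B3LYP/def2-SVP//B3LYP-D3(BJ)/def2-SVP in the gas phase that comes to -15.3 kcal/mol. Then comes a reaction energy in electronic energy between the minima at the two ends of the path at M06-2X/def2-TZVP//B3LYP-D3(BJ)/def2-SVP in the gas phase that comes to -14.3 kcal/mol. The fourth entry is a reaction energy in electronic energy between the minima at the two ends of the path at ωB97M-V/def2-TZVP//B3LYP-D3(BJ)/def2-SVP in the gas phase that comes to -14.7 kcal/mol.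

Finally the shifts of the barrier against the geometry's own level, same order again. Going from B3LYP-D3(BJ)/def2-SVP to B3LYP/def2-SVP//B3LYP-D3(BJ)/def2-SVP, in electronic energy in the gas phase, moves the barrier, counted from the minimum at the reactant end of the path, by 0.2 kcal/mol, which counts as about the same. Going from B3LYP-D3(BJ)/def2-SVP to M06-2X/def2-TZVP//B3LYP-D3(BJ)/def2-SVP, in electronic energy in the gas phase, lowers the barrier, counted from the minimum at the reactant end of the path, by 4.0 kcal/mol. Going from B3LYP-D3(BJ)/def2-SVP to ωB97M-V/def2-TZVP//B3LYP-D3(BJ)/def2-SVP, in electronic energy in the gas phase, lowers the barrier, counted from the minimum at the reactant end of the path, by 4.9 kcal/mol.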